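Question: which bonds does this step make and break, and what sits at its reacting atoms?

The reactant `C/[N:3]=[CH:4]/[C:9](C(F)F)=[CH:6]\[O:8][C:7](C)=O` is an imine and an enol acetate in one molecule: N3 bears a methyl group and is double-bonded to C4, which bears one hydrogen; C9 stands next to C4, bears a difluoromethyl group and is double-bonded to C6; C6 bears one hydrogen and the oxygen O8, and O8 bears an acetyl group through its carbonyl carbon C7. The product `C[N:3](/[CH:4]=[C:9](/C(F)F)[CH:6]=[O:8])[C:7](C)=O` is an amide and an aldehyde in one molecule: N3 is the amide nitrogen, bonded to C7, C4 and its methyl carbon, and C6 with O8 is the aldehyde group on C9. The step drawn here, read from left to right, is a 1,5-shift of an acyl group from oxygen to nitrogen.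

On the product side N3-C7 is the new bond, and O8-C7 is lost. In the reactant C7 is bonded to two oxygens and a methyl carbon; in the product it is bonded to one oxygen, a methyl carbon and N3. Along the chain between the two heteroatoms, N3-C4 drops to a single bond, C4-C9 rises to a double bond, C9-C6 drops to a single bond, and C6-O8 rises to a double bond.

Both levels are run on one set of geometries, from B3LYP-D3(BJ)/def2-SVP; a reaction energy is the difference between the reactant and the product, each at its lowest located minimum; all energies are electronic energies in the gas phase. This step's reaction energy reads -8.7 kcal/mol at B3LYP-D3(BJ)/def2-SVP and -7.4 kcal/mol at B3LYP-D3(BJ)/def2-TZVP: the reaction energy shifts by +1.3 kcal/mol. In this class, with 156 steps counted, the median shift is +1.5 kcal/mol, with eight of ten between +0.6 kcal/mol and +2.4 kcal/mol; among those counted, this step lies inside that span. With a further step of this class in hand, the estimate of the reaction energy at B3LYP-D3(BJ)/def2-TZVP is the value at B3LYP-D3(BJ)/def2-SVP plus 1.5 kcal/mol, usually to within 0.9 kcal/mol, as far as that span reaches from the median; such a margin covers the move from one level to the other and says nothing of the error left at the second. Worked on this step, -8.7 kcal/mol plus 1.5 kcal/mol makes -7.2 kcal/mol; at B3LYP-D3(BJ)/def2-TZVP the calculation gives -7.4 kcal/mol; 0.2 kcal/mol apart, inside the margin.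

How often such an estimate holds was counted on some computed cases of the class; for further cases it may hold less often.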